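`C[C@:9]12[C@@H](C(=O)C(F)(F)F)C[C@H:1]([CH:3]=[N:6]1)[N:5]=[N:7]2`

What sits at the reacting atoms? C9 carries a methyl group and is joined to an unlabelled ring carbon, which bears a ketone carbonyl whose other substituent is a trifluoromethyl group. C1 carries one hydrogen and is joined to a methylene group.

The step as drawn is `C[C@:9]12[C@@H](C(=O)C(F)(F)F)C[C@H:1]([CH:3]=[N:6]1)[N:5]=[N:7]2>>C[C:9]1=[N:6][CH:3]=[CH:1]C[C@@H]1C(=O)C(F)(F)F.[N:5]#[N:7]`.

As drawn, from left to right, this step is a retro-Diels-Alder loss of dinitrogen from the bicyclic adduct of an azine and an alkene.

What is the molecule on the left? It is a bicycle with C9 and C1 as its bridgeheads. Three bridges of two atoms each link them. One is N7 and N5, joined by a double bond. Another is N6 and C3, also joined by a double bond. The third is the ketone-bearing carbon and the methylene carbon. No atom carries a formal charge on either side.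

What stands on the right? There are two molecules. One is dinitrogen, made of N5 and N7. The other is a single six-membered ring with one nitrogen atom in it, and that nitrogen is N6.

Which bonds are gone? C9-N7 breaks, and N5-C1 breaks. These two bonds tie the nitrogen pair to the bridgeheads.

What is new on the product side? No two atoms are bonded there that were unbonded in the reactant; the new bonds lie between atoms already joined. C9-N6 rises to a double bond, and C1-C3 rises to a double bond. C3-N6 drops to a single bond. N7-N5 rises to a triple bond. The atoms C9, N6, C3 and C1 now form a chain of double, single and double bond.

What happens to the stereocentres at the reacting atoms? C9 and C1 carry stereo marks in the reactant and none in the product.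

All energies are electronic energies in the gas phase; reaction energies are differences between the separate, relaxed molecules of the two sides; both levels are run on one set of geometries, from B3LYP-D3(BJ)/def2-SVP.

This step's reaction energy reads -39.4 kcal/mol at B3LYP/def2-SVP and -33.7 kcal/mol at B3LYP-D3(BJ)/def2-SVP: the reaction energy shifts by +5.7 kcal/mol.

Among the 538 steps counted for this class, the median shift is +5.4 kcal/mol, with eight of ten between +4.8 kcal/mol and +5.9 kcal/mol; this step, one of those counted, lies inside that span.

For a further step in this class, its reaction energy at B3LYP/def2-SVP plus 5.4 kcal/mol stands for the one at B3LYP-D3(BJ)/def2-SVP, with a margin of 0.6 kcal/mol (how far the span above reaches from its median); that margin is on the change of level alone.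

Applied to this step, the rule turns -39.4 kcal/mol into -34.0 kcal/mol (plus 5.4 kcal/mol); the value computed at B3LYP-D3(BJ)/def2-SVP is -33.7 kcal/mol; 0.3 kcal/mol apart, inside the margin.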